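The forecaster could see the drawn structures, the bonds that change, the level and the medium. It could see no number of the calculation: no energy, no length and no bond order. The step as drawn is `COC(=O)C[C:2]1=[CH:5][C@H:6](C)[O:4][C:1](=O)[CH2:8]1>>COC(=O)C[C:2](/[CH:5]=[CH:6]\C)=[CH2:8].O=[C:1]=[O:4]`.

As drawn, from left to right, this step is a retro-hetero-Diels-Alder loss of carbon dioxide from a 3,6-dihydro-2-pyranone to a diene.

What does the drawing itself settle? The ring holds six atoms: C1, O4, C6, C5, C2 and C8. C1 carries the carbonyl oxygen, C6 carries a methyl group, and C2 carries the side chain with the methyl ester group. C8 is a methylene joined to C1 and C2. Two bonds break, C8-C1 and C6-O4. C8-C2 rises to a double bond, C5-C6 rises to a double bond, and C2-C5 drops to a single bond. O4-C1 rises to a double bond in the departing carbon dioxide. The ring does not survive: the atoms C8, C2, C5 and C6 make up the diene chain, while C1, O4 and the carbonyl oxygen make up carbon dioxide.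

What should the passage over the saddle look like? The forecaster reasoned that the ring would split in one passage, with both bonds breaking at once. The forecaster pictured each of them stretched to the length of a bond caught partway through breaking. The forecaster reasoned that C8-C1 would be the longer of the two, since a carbon-carbon bond would start out longer. The forecaster concluded that the transition state would be central.

How high should the climb be? The forecaster reasoned that carbon dioxide should leave such a ring only with difficulty. It reasoned that the cyclic passage should stay below any stepwise path. The forecaster inferred its figure for the barrier from those two thoughts.

What does the calculation say of the energy? Unless something else is named, an energy here is an electronic energy at ωB97M-V/def2-TZVP on geometries from B3LYP-D3(BJ)/def2-SVP in the gas phase, and a barrier is counted from the reactant at its lowest located minimum. The overall balance is a reaction energy in electronic energy between the separate, relaxed molecules of the two sides at ωB97M-V/def2-TZVP//B3LYP-D3(BJ)/def2-SVP in the gas phase that comes to 8.9 kcal/mol. For the climb itself the calculation gives a barrier of 48.1 kcal/mol in electronic energy above the reactant at its lowest located minimum at ωB97M-V/def2-TZVP//B3LYP-D3(BJ)/def2-SVP in the gas phase. The blind forecast of 42.0 kcal/mol for the barrier in electronic energy above the reactant at its lowest located minimum at ωB97M-V/def2-TZVP//B3LYP-D3(BJ)/def2-SVP in the gas phase came out 6.1 kcal/mol too low.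

How far do the two breaking bonds stretch? The carbon-carbon bond goes from a C8-C1 distance of 1.52 Å at the reactant end of the path to a C8-C1 distance of 1.75 Å at the transition state. The forecast of 2.30 Å for C8-C1 came out 0.55 Å too long. The carbon-oxygen bond spans a C6-O4 distance of 1.44 Å at the reactant end of the path and a C6-O4 distance of 2.28 Å at the transition state. The forecast of 2.15 Å for C6-O4 came out 0.13 Å too short, which counts as a hit.

How much of the old bonding remains, and how much of the new has appeared? Charges are IAO charges and bond orders are Wiberg bond orders in the IAO basis, at B3LYP-D3(BJ)/def2-SVP. The bond order of C8-C1 at the transition state, 0.63, is larger than that of C6-O4, 0.22. Along the carbon chain of the coming diene stand a bond order of 1.25 for C8-C2 at the transition state, a bond order of 1.47 for C5-C6 and a bond order of 1.41 for C2-C5. In the departing carbon dioxide the calculation has a bond order of 1.53 for O4-C1.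

Does charge shift on the atoms at the two breaking bonds? O4 carries a charge of -0.34 e on O4 at the reactant end of the path and then a charge of -0.46 e on O4 at the transition state. C1 has a charge of 0.52 e on C1 at the reactant end of the path and then a charge of 0.53 e on C1 at the transition state. C8 shows a charge of -0.32 e on C8 at the reactant end of the path and then a charge of -0.32 e on C8 at the transition state.

Where on the path does the saddle stand? C8-C1 stands at 34% of its change in bond order. C6-O4 stands at 76% of its change in bond order. The two breaking bonds have made 55% of their change in bond order on average. The blind forecast that the transition state would be central holds: the transition state is central.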